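`CO[C:6](C)=[C:4]=O.C[CH:1]=[O:9]`

Two new bonds have to be made here, C6-C1 and C4-O9. C6-C4 drops to a single bond, and C1-O9 drops to a single bond. Looking at the partners, `CO[C:6](C)=[C:4]=O` brings C6, which carries a methoxy group and a methyl group, and C4, the carbon in the middle of the two cumulated double bonds. The aldehyde `C[CH:1]=[O:9]` brings its carbon C1 and its oxygen O9. Closing the two new bonds gives `CO[C@@:6]1(C)[C:4](=O)[O:9][C@@H:1]1C`, a four-membered ring running C6, C4, O9, C1, with a carbonyl oxygen on C4.

When I read a barrier in a paper, I want to know which level stands behind it. The saddle point and the minima on both sides of this step were optimised at B3LYP-D3(BJ)/def2-SVP. Two other levels, PBE0-D3(BJ)/def2-SVP and ωB97M-V/def2-TZVP, were then applied as single points on those structures. How high is the barrier at each of the three levels? What is the reaction energy at each? How far does each of the other two levels stand from the level of the geometry, and in which direction?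

Unless something else is named, an energy here is an electronic energy at B3LYP-D3(BJ)/def2-SVP in the gas phase, and a barrier is counted from the separated molecules. Starting with the level of the geometry, the calculation gives a barrier of 10.8 kcal/mol in electronic energy above the separated molecules at B3LYP-D3(BJ)/def2-SVP in the gas phase. The second level swaps the functional and keeps the basis set. Its result is a barrier of 9.6 kcal/mol in electronic energy above the separated molecules at PBE0-D3(BJ)/def2-SVP//B3LYP-D3(BJ)/def2-SVP in the gas phase. The third level brings a different functional and a different basis set. This one yields a barrier of 16.2 kcal/mol in electronic energy above the separated molecules at ωB97M-V/def2-TZVP//B3LYP-D3(BJ)/def2-SVP in the gas phase.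

Now the whole step, from the two starting molecules to the four-membered ring. The level of the geometry has a reaction energy in electronic energy between the separate, relaxed molecules of the two sides at B3LYP-D3(BJ)/def2-SVP in the gas phase that comes to -41.8 kcal/mol. The second level has a reaction energy in electronic energy between the separate, relaxed molecules of the two sides at PBE0-D3(BJ)/def2-SVP//B3LYP-D3(BJ)/def2-SVP in the gas phase that comes to -49.8 kcal/mol. The third level has a reaction energy in electronic energy between the separate, relaxed molecules of the two sides at ωB97M-V/def2-TZVP//B3LYP-D3(BJ)/def2-SVP in the gas phase that comes to -43.3 kcal/mol.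

Back to the barrier, with the gaps in the same order of levels. For the second level, set against B3LYP-D3(BJ)/def2-SVP, PBE0-D3(BJ)/def2-SVP//B3LYP-D3(BJ)/def2-SVP lowers the barrier, counted from the separated molecules, by 1.2 kcal/mol, both in electronic energy in the gas phase. For the third level, set against B3LYP-D3(BJ)/def2-SVP, ωB97M-V/def2-TZVP//B3LYP-D3(BJ)/def2-SVP raises the barrier, counted from the separated molecules, by 5.5 kcal/mol, both in electronic energy in the gas phase.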